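What barrier and what transition state does the step `C[S@:6](=[O:7])[C:9]1(C(=O)C(F)(F)F)CCC[CH2:2]1>>C[S:6][OH:7].O=C(C(F)(F)F)[C:9]1=[CH:2]CCC1` have?

The forecaster pictured one cyclic transfer in which O7 would take H2 from C2 and C9-S6 would cleave. The step drawn here, read from left to right, is a sulfoxide syn elimination. In the drawn reactant, C9 carries both S6 and the trifluoroacetyl group, and its neighbour C2 in the five-membered carbon ring carries H2. The bond H2-O7 forms, H2-C2 and C9-S6 break, C2-C9 rises to a double bond, and S6-O7 drops to a single bond.

The forecaster reasoned that the trifluoroacetyl group on C9 would stabilise the partial negative charge on that carbon as the carbon-sulfur bond lengthened. It reasoned that the same group would conjugate with the forming double bond and that the barrier would fall on that account. The forecaster judged that the cyclopentane ring would hold the hydrogen on C2 close to O7 at small torsional cost. The forced cis geometry of the incipient ring double bond should help as well, and the loss of entropy should be small because the transition state would be cyclic and intramolecular. The forecaster inferred a figure for the free-energy barrier from these points. It reasoned that the acyl group would make C9 a good carbanion-like centre, and it expected the carbon-hydrogen bond to be stretched while the oxygen-hydrogen bond was still forming. The forecaster guessed a length for each of the two bonds to H2 from that picture. The forecaster concluded that the transition state would be central, with the hydrogen roughly midway and the carbon-sulfur bond only partly stretched.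

Now to the calculation, and to the geometry of the transfer. In the optimised structure the reacting atoms form a ring of five atoms, and the arrangement is s-cis: the oxygen of the non-reacting carbonyl group on C9 lies on the same side of its bond to C9 as the forming double bond C2-C9. The path has a single stage, and its saddle point has a single imaginary frequency of 770i cm-1. H2-O7 makes up 59% of the stretching of the three forming and breaking bonds in the imaginary mode, and H2-C2 makes up 41% of the stretching of the three forming and breaking bonds in the imaginary mode. C9-S6 makes up 1% of the stretching of the three forming and breaking bonds in the imaginary mode.

On the carbon side of the moving hydrogen, the path starts with H2-C2 at 1.10 Å at the reactant end of the path and reaches H2-C2 at 1.27 Å at the transition state. The forecast of 1.35 Å for H2-C2 is 0.08 Å longer than the calculated value and counts as a hit. The oxygen side of the hydrogen ends with H2-O7 at 0.98 Å at the product end of the path, and the saddle point has H2-O7 at 1.34 Å at the transition state. The forecast of 1.30 Å for H2-O7 is 0.04 Å shorter than the calculated value and counts as a hit. The carbon-sulfur bond goes from C9-S6 at 1.98 Å at the reactant end of the path to C9-S6 at 2.62 Å at the transition state.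

How far has each bond come? For this question, charges are IAO charges and bond orders are Wiberg bond orders in the IAO basis, at B3LYP-D3(BJ)/def2-SVP. The optimised structure carries H2-C2 with a bond order of 0.52 at the transition state, H2-O7 with a bond order of 0.35 and C9-S6 with a bond order of 0.25. It also carries C2-C9 with a bond order of 1.28 and S6-O7 with a bond order of 1.12. H2-C2 has made 44% of its change in bond order, and H2-O7 has made 41% of its change in bond order. C9-S6 has made 66% of its change in bond order. The three forming and breaking bonds have made 50% of their change in bond order on average. The blind forecast that the transition state would be central holds: the transition state is central.

The energies remain. The level is M06-2X/def2-TZVP//B3LYP-D3(BJ)/def2-SVP in the gas phase, the energies are given in free energy (low modes after Grimme, 1 atm) and a barrier is counted from the reactant at its lowest located minimum, unless something else is named. For the overall step the calculation gives a reaction energy of -8.1 kcal/mol at M06-2X/def2-TZVP//B3LYP-D3(BJ)/def2-SVP in the gas phase, in free energy (low modes after Grimme, 1 atm), between the separate, relaxed molecules of the two sides. The step itself has a barrier of 21.2 kcal/mol at M06-2X/def2-TZVP//B3LYP-D3(BJ)/def2-SVP in the gas phase, in free energy (low modes after Grimme, 1 atm), above the reactant at its lowest located minimum. The blind forecast of 24.0 kcal/mol for the barrier in free energy (low modes after Grimme, 1 atm) above the reactant at its lowest located minimum at M06-2X/def2-TZVP//B3LYP-D3(BJ)/def2-SVP in the gas phase lies 2.8 kcal/mol over the calculated value.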